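`CO/[CH:7]=[CH:4]/[CH:3]=[O:5].CC(C)O[CH:6]=[CH2:1]`

Two groups stand out in the drawing. The methoxy group sits on C7, one terminus of the chain C7, C4, C3, O5, and the other terminus is the carbonyl oxygen O5. The isopropoxy group sits on C6 of the alkene, and the second alkene carbon, C1, is a methylene end. Both groups are therefore attached directly to reacting atoms. Read from left to right, the step is drawn as `CO/[CH:7]=[CH:4]/[CH:3]=[O:5].CC(C)O[CH:6]=[CH2:1]>>CO[C@@H:7]1[CH:4]=[CH:3][O:5][C@@H:6](OC(C)C)[CH2:1]1`.

The step drawn here, read from left to right, is a hetero-Diels-Alder reaction of a heterodiene with an alkene.

Two bonds form, C7-C1 and O5-C6, so a six-membered ring containing O5 appears in the product. C4-C3 rises to a double bond. C7-C4 drops to a single bond, C3-O5 drops to a single bond and C1-C6 drops to a single bond. In the product, C1 is the ring methylene between C7 and C6.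

The saddle point of this step, where the reacting atoms form a ring of six atoms, is exo with the isopropoxy group as the reference group. It and the minima on both sides were optimised at B3LYP-D3(BJ)/def2-SVP in the gas phase, and every other level named below is a single point on those geometries. How high is the barrier at each level? What reaction energy does each level assign to the step? How far does each barrier lie from the value at the level of the optimisation? The discussion concerns this one saddle point and offers no ranking of the levels.

Throughout, energies are given in electronic energy at B3LYP-D3(BJ)/def2-SVP in the gas phase and a barrier is counted from the separated molecules, unless something else is named. The reference value is a 14.1 kcal/mol barrier at B3LYP-D3(BJ)/def2-SVP in the gas phase, in electronic energy, above the separated molecules. The first single point to set beside it is a 21.0 kcal/mol barrier at B3LYP/6-31G(d)//B3LYP-D3(BJ)/def2-SVP in the gas phase, in electronic energy, above the separated molecules. The next level brings a 19.2 kcal/mol barrier at M06-2X/6-311+G(d,p)//B3LYP-D3(BJ)/def2-SVP in the gas phase, in electronic energy, above the separated molecules. Three further levels share one functional and differ in basis set. The first of these has a 17.3 kcal/mol barrier at ωB97X-D/def2-SVP//B3LYP-D3(BJ)/def2-SVP in the gas phase, in electronic energy, above the separated molecules. The second has a 20.3 kcal/mol barrier at ωB97X-D/6-311+G(d,p)//B3LYP-D3(BJ)/def2-SVP in the gas phase, in electronic energy, above the separated molecules. The third has a 21.9 kcal/mol barrier at ωB97X-D/def2-TZVP//B3LYP-D3(BJ)/def2-SVP in the gas phase, in electronic energy, above the separated molecules.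

The reaction energy joins the two reactants to the ring product, and it is taken up in the same sequence of levels. The calculation begins with a -25.3 kcal/mol reaction energy at B3LYP-D3(BJ)/def2-SVP in the gas phase, in electronic energy, between the separate, relaxed molecules of the two sides. Beside this stands a -19.1 kcal/mol reaction energy at B3LYP/6-31G(d)//B3LYP-D3(BJ)/def2-SVP in the gas phase, in electronic energy, between the separate, relaxed molecules of the two sides. The next entry is a -27.5 kcal/mol reaction energy at M06-2X/6-311+G(d,p)//B3LYP-D3(BJ)/def2-SVP in the gas phase, in electronic energy, between the separate, relaxed molecules of the two sides. The three levels that share a functional then supply the remaining values. The first of these has a -30.5 kcal/mol reaction energy at ωB97X-D/def2-SVP//B3LYP-D3(BJ)/def2-SVP in the gas phase, in electronic energy, between the separate, relaxed molecules of the two sides. The second has a -24.9 kcal/mol reaction energy at ωB97X-D/6-311+G(d,p)//B3LYP-D3(BJ)/def2-SVP in the gas phase, in electronic energy, between the separate, relaxed molecules of the two sides. The third has a -23.7 kcal/mol reaction energy at ωB97X-D/def2-TZVP//B3LYP-D3(BJ)/def2-SVP in the gas phase, in electronic energy, between the separate, relaxed molecules of the two sides.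

That leaves the distance of each barrier from the reference value, again level by level. For the first single point, with B3LYP-D3(BJ)/def2-SVP as the reference, B3LYP/6-31G(d)//B3LYP-D3(BJ)/def2-SVP gives a barrier, counted from the separated molecules, that is 6.9 kcal/mol higher, in electronic energy in the gas phase. For the next level in the sequence, with B3LYP-D3(BJ)/def2-SVP as the reference, M06-2X/6-311+G(d,p)//B3LYP-D3(BJ)/def2-SVP gives a barrier, counted from the separated molecules, that is 5.1 kcal/mol higher, in electronic energy in the gas phase. Among the three levels that share a functional, the first basis set comes in here: with B3LYP-D3(BJ)/def2-SVP as the reference, ωB97X-D/def2-SVP//B3LYP-D3(BJ)/def2-SVP gives a barrier, counted from the separated molecules, that is 3.2 kcal/mol higher, in electronic energy in the gas phase. For the second basis set, with B3LYP-D3(BJ)/def2-SVP as the reference, ωB97X-D/6-311+G(d,p)//B3LYP-D3(BJ)/def2-SVP gives a barrier, counted from the separated molecules, that is 6.2 kcal/mol higher, in electronic energy in the gas phase. For the third basis set, with B3LYP-D3(BJ)/def2-SVP as the reference, ωB97X-D/def2-TZVP//B3LYP-D3(BJ)/def2-SVP gives a barrier, counted from the separated molecules, that is 7.8 kcal/mol higher, in electronic energy in the gas phase.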